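`CO[C:4](=[CH2:6])[O:3][CH2:5]/[CH:1]=[CH:9]/OC(F)(F)F`

C6-C9 has to form and O3-C5 has to break. That is the whole skeleton of the change, and I start from there. The molecule is `CO[C:4](=[CH2:6])[O:3][CH2:5]/[CH:1]=[CH:9]/OC(F)(F)F`. I read along the chain. C6 is a terminal methylene, double-bonded to C4. C4 bears a methoxy group and O3. O3 is bonded to C5, C5 to C1, and C1 is double-bonded to C9. C9 carries the trifluoromethoxy group.

Now the double bonds. C6-C4 drops to a single bond. C4-O3 rises to a double bond, and an ester carbonyl appears. C1-C9 drops to a single bond. C5-C1 rises to a double bond, and a vinyl group is left on C9. The outcome is `[CH2:5]=[CH:1][C@H:9]([CH2:6][C:4](=[O:3])OC)OC(F)(F)F`. C9 is now a stereocentre, with the trifluoromethoxy group still on it.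

I count the atoms involved: C6, C4, O3, C5, C1, C9. At the saddle point these reacting atoms form a ring of six atoms, and its shape in the calculation is a boat.

How high is the barrier? And how does the number differ from one level of theory to another? I fix my convention before any energy: the level is B3LYP-D3(BJ)/def2-SVP in the gas phase and the energies are given in electronic energy, unless something else is named; a barrier is counted from the reactant at its lowest located minimum. The other levels are single points on the structures optimised there.

I begin with the geometry's own level, where the optimised structures yield a 22.6 kcal/mol barrier in electronic energy above the reactant at its lowest located minimum at B3LYP-D3(BJ)/def2-SVP in the gas phase. What is the energy of the whole step? The computed answer is a reaction energy of -34.8 kcal/mol in electronic energy between the separate, relaxed molecules of the two sides at B3LYP-D3(BJ)/def2-SVP in the gas phase.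

Next I take away the dispersion term and keep the rest. That leaves a 25.1 kcal/mol barrier in electronic energy above the reactant at its lowest located minimum at B3LYP/def2-SVP//B3LYP-D3(BJ)/def2-SVP in the gas phase. Put as a difference, at B3LYP-D3(BJ)/def2-SVP, in electronic energy, the D3(BJ) dispersion term lowers the barrier, counted from the reactant at its lowest located minimum, by 2.5 kcal/mol.

Now the two levels with the other basis set. I take them one by one. On the same geometries the calculation has a 27.8 kcal/mol barrier in electronic energy above the reactant at its lowest located minimum at ωB97X-D/def2-TZVP//B3LYP-D3(BJ)/def2-SVP in the gas phase. As a shift, going from B3LYP-D3(BJ)/def2-SVP to ωB97X-D/def2-TZVP//B3LYP-D3(BJ)/def2-SVP, in electronic energy in the gas phase, raises the barrier, counted from the reactant at its lowest located minimum, by 5.2 kcal/mol. Its reaction energy comes with it: a reaction energy of -36.8 kcal/mol in electronic energy between the separate, relaxed molecules of the two sides at ωB97X-D/def2-TZVP//B3LYP-D3(BJ)/def2-SVP in the gas phase.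

One level remains. Here I find a 27.9 kcal/mol barrier in electronic energy above the reactant at its lowest located minimum at ωB97M-V/def2-TZVP//B3LYP-D3(BJ)/def2-SVP in the gas phase. For the whole step I note a reaction energy of -36.7 kcal/mol in electronic energy between the separate, relaxed molecules of the two sides at ωB97M-V/def2-TZVP//B3LYP-D3(BJ)/def2-SVP in the gas phase. Against my starting level, going from B3LYP-D3(BJ)/def2-SVP to ωB97M-V/def2-TZVP//B3LYP-D3(BJ)/def2-SVP, in electronic energy in the gas phase, raises the barrier, counted from the reactant at its lowest located minimum, by 5.3 kcal/mol.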